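Which bonds have to be made and broken in `CCC[C:5]#[N+:4][S-:7].CO[CH:1]=[CH2:9]>>CCC[C:5]1=[N:4][S:7][CH2:9][C@H:1]1OC`? As drawn, from left to right, this step is a 1,3-dipolar cycloaddition of a nitrile sulfide to an alkene. The bonds to be made are C5-C1 and S7-C9, and in the same step C5-N4 drops to a double bond and C1-C9 drops to a single bond. Among the bonds drawn in the reactants, none breaks outright: the two old bonds stay in place with a reduced order.

The nitrile sulfide, `CCC[C:5]#[N+:4][S-:7]`, is an open chain of three heavy atoms, C5, N4 and S7, in which C5 and N4 are joined by a triple bond and N4 and S7 by a single bond. As drawn, N4 carries a formal positive charge and S7 a formal negative charge, and the molecule as a whole is neutral. C5 bears a propyl group, and S7 is the end of the chain, bonded to N4 alone. The alkene, `CO[CH:1]=[CH2:9]`, is methyl vinyl ether. Its double bond joins C1 to C9. C1 bears one hydrogen and a methoxy group, attached through the oxygen atom, and C9 is a methylene end with two hydrogens.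

The two ends of the three-atom chain meet the two ends of the alkene double bond: C5, the propyl-bearing carbon, bonds to C1, the methoxy-bearing carbon, and S7 bonds to the methylene end C9. The product, `CCC[C:5]1=[N:4][S:7][CH2:9][C@H:1]1OC`, has a new five-membered ring that runs C5, N4, S7, C9, C1 and back to C5. In it C5 bears the propyl group and a double bond to N4, S7 is a neutral sulfur bonded to N4 and C9, and C1 is a stereocentre drawn with one definite configuration, bearing the methoxy group and one hydrogen.

B3LYP-D3(BJ)/def2-SVP, gas phase, for energies, geometries and harmonic frequencies alike; in this class two molecules meet at the saddle point, and both barriers count from the separated molecules. Zero-point energy is what a molecule's vibrations keep at absolute zero; a barrier takes in its change from starting point to saddle point. In electronic energy 7.9 kcal/mol, with zero-point energy 8.6 kcal/mol: this reaction's correction comes to +0.7 kcal/mol. 491 reactions of the class are counted: their median correction is +1.0 kcal/mol, and four of five run from +0.7 kcal/mol to +1.3 kcal/mol. What to try on a further reaction of the class: add 1.0 kcal/mol, allow a margin of 0.3 kcal/mol; at least four cases in five stayed inside that. Here: 8.9 kcal/mol by the sum, 8.6 kcal/mol by the calculation: 0.3 kcal/mol apart, inside the margin.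

How often such an estimate holds was counted on some computed cases of the class; for further cases it may hold less often.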